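Four atoms make up the ring in which the bonds change at the saddle point, and the reaction as drawn is `[H]/N=[CH:8]\[O:6]C.N=[C:1]=[N:7]N>>[H]/N=[C:1](/[N:7](N)/[CH:8]=N\[H])[O:6]C`. In this step, as in every member of its class, a carbon-nitrogen bond forms, a carbon-oxygen bond forms, a carbon-oxygen bond breaks and a carbon-nitrogen double bond becomes a single bond; the members are steps that start from two molecules, all from a public data set and recomputed here. Of a structure only the changing bonds, and which of them have an atom in common, decide on membership; 10 non-hydrogen atoms is the largest member's size. At the saddle point the ring runs C1, N7, C8, O6 and back to C1, with C1 and N7 from one molecule and C8 and O6 from the other. The molecule holding C8 is an imidate, `[H]/N=[CH:8]\[O:6]C`. C8 carries one hydrogen, a double bond to a nitrogen bearing one hydrogen, and O6, and O6 carries a methyl group. The molecule holding C1 is a carbodiimide, `N=[C:1]=[N:7]N`. C1 has two double bonds, one to a nitrogen bearing one hydrogen and one to N7, and N7 carries an amino group. N7-C8 forms, joining the amino-bearing nitrogen of the carbodiimide to the imidate carbon. C1-O6 forms, joining the central carbon of the carbodiimide to the methoxy oxygen of the imidate. C8-O6 breaks, so the methoxy group leaves C8 and ends on C1. N7-C1 drops to a single bond. In the product, `[H]/N=[C:1](/[N:7](N)/[CH:8]=N\[H])[O:6]C`, N7 now bears the amino group, C1 and C8, and C1 now bears the methoxy group. B3LYP-D3(BJ)/def2-SVP for energies, geometries and harmonic frequencies alike, ideal gases at 298.15 K and 1 atm each; in this class two molecules meet at the saddle point, and barriers count from the separated molecules. From electronic to Gibbs free energy a barrier adds three changes: zero-point energy, thermal enthalpy, and entropy times minus the temperature. This step's barrier is 40.6 kcal/mol in electronic energy and 52.2 kcal/mol in free energy: a correction of +11.6 kcal/mol. Two molecules become one unit at the saddle point, so free motion turns into vibration: the entropy term alone comes to +12.1 kcal/mol. Among 65 steps of this class the correction runs from +10.7 kcal/mol to +14.0 kcal/mol in four cases of five, with +12.3 kcal/mol as its median; the step told here lies inside that range. The rule to carry over: electronic barrier plus 12.3 kcal/mol gives the barrier in free energy, within 1.7 kcal/mol for at least four in five counted steps. The rule's answer for this step is 52.9 kcal/mol, the calculated barrier 52.2 kcal/mol; they part by 0.7 kcal/mol: inside the margin.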